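When two hydrogens leave one molecule for another across a ring of six atoms, do they hold equal shares in the transfer at the saddle point? Keep that question in mind while you read the drawn structures.

The reactants are `O[CH2:2][CH3:9]` and `CC=[C:1]=[NH:7]`. Look at the alcohol. C2 bears the hydroxyl group and H2; its neighbour C9 is the methyl carbon and bears H9. Now look at the other molecule. C1 is the middle carbon of a cumulated unit, doubly bonded to N7 on one side and to a carbon that carries a methyl group on the other. The products are `O[CH:2]=[CH2:9]` and `C/C=[CH:1]\[NH2:7]`.

What has to change? C2-H2 breaks and C9-H9 breaks. C1-H2 forms and N7-H9 forms. C2-C9 rises to a double bond, and C1-N7 drops to a single bond. Count the reacting atoms round the ring: C2, H2, C1, N7, H9, C9. That makes six.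

You now have two hydrogens, one handed from carbon to carbon, the other from carbon to nitrogen. How long are the four bonds to hydrogen at the saddle point? The calculation gives lengths of 1.23 Å for C1-H2 and 1.52 Å for N7-H9 and 1.52 Å for C2-H2 and 1.23 Å for C9-H9 at the transition state.

Distances alone do not tell you how far a bond has changed, so you need a yardstick: bond orders are Wiberg bond orders in the IAO basis and charges are IAO charges, at B3LYP-D3(BJ)/def2-SVP on the data set's geometries. How does the H2 pair stand? The calculation finds that C2-H2 has made 66% of its change in bond order at the transition state, and that C1-H2 has made 64% of its change in bond order. And the H9 pair? Here the calculation finds that C9-H9 has made 34% of its change in bond order, and that N7-H9 has made 32% of its change in bond order. Between the two new bonds, C1-H2 is further along than N7-H9 at the transition state. Between the two bonds that break, C2-H2 is further along than C9-H9 at the transition state. The calculation condenses this spread into a synchronicity of 0.78 at the transition state.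

What of the heavy-atom bonds in the ring? The calculation gives a C2-C9 bond order of 1.23 at the transition state and a C1-N7 bond order of 1.43.

Does the saddle point look like the reactants or like the products? By the calculation, on average the four forming and breaking bonds stand at 49% of their change in bond order at the transition state, and the transition state is central.

Now you can ask about energy, and a convention comes with it: energies are given in electronic energy at B3LYP-D3/TZVP in the gas phase, unless something else is named, and a barrier is counted from the separate reactants, each as the data set optimised it on its own. The energies are the RGD1 data set's own, at B3LYP-D3/TZVP; the set assigned the saddle point to this reaction with a trained classifier and reports no path followed from it at a DFT level; bond orders and charges are ours, at B3LYP-D3(BJ)/def2-SVP on the data set's geometries. How high is the climb? The calculation gives a 44.8 kcal/mol barrier in electronic energy at B3LYP-D3/TZVP in the gas phase (above the separate reactants, each as the data set optimised it on its own). How do the two sides compare? The calculation gives a reaction energy of -4.2 kcal/mol in electronic energy at B3LYP-D3/TZVP in the gas phase (between the molecules of the two sides, each as the data set optimised it on its own). And the way back? For that direction the calculation gives a 49.0 kcal/mol reverse barrier in electronic energy at B3LYP-D3/TZVP in the gas phase (above the separate products, each as the data set optimised it on its own).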